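`Cc1ccc([C:3]([O:4][CH2:2][CH:5]=[CH2:9])=[CH2:6])cc1`

Both reactants carry an allyl group on O4 and a methylene end, C6, on C3: `Cc1ccc([C:3]([O:4][CH2:2][CH:5]=[CH2:9])=[CH2:6])cc1` and `CC(C)O[C:3]([O:4][CH2:2][CH:5]=[CH2:9])=[CH2:6]`. They differ in the remaining group on C3. In the 4-methylphenyl member that group is an aryl ring, and in the isopropoxy member it is an oxygen bearing an isopropyl group.

Where does this group sit relative to the bonds that change? In both members C6-C9 forms and O4-C2 breaks, while C3-O4 and C2-C5 rise to double bonds and C3-C6 and C5-C9 drop to single bonds. The products are the ketone `[CH2:2]=[CH:5][CH2:9][CH2:6][C:3](=[O:4])c1ccc(C)cc1` and the ester `[CH2:2]=[CH:5][CH2:9][CH2:6][C:3](=[O:4])OC(C)C`. The transition state of each member is a boat, a ring of six reacting atoms: C6, C3, O4, C2, C5 and C9. The varied group thus stands directly on a reacting atom, one that keeps its neighbours throughout.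

What should such a group do to the barrier? The forecaster reasoned that a lone pair on the isopropoxy oxygen would donate directly into the carbonyl emerging at C3, and that an aryl ring would help less. It expected the reactant with two oxygens on one alkene carbon to lie high in energy, and it expected the step to the ester to be strongly downhill. The forecaster argued that the 4-methylphenyl member would trade conjugation in the reactant for conjugation in the ketone, and that its net driving force would be smaller. The forecaster concluded that the isopropoxy member would have the lower barrier, and it guessed a figure for the gap.

Unless something else is named, an energy here is an electronic energy at ωB97M-V/def2-TZVP on geometries from B3LYP-D3(BJ)/def2-SVP in the gas phase, and a barrier is counted from the reactant at its lowest located minimum. On the order of the two members: the blind forecast that the isopropoxy member would have the lower barrier holds: the barrier in electronic energy above the reactant at its lowest located minimum at ωB97M-V/def2-TZVP//B3LYP-D3(BJ)/def2-SVP in the gas phase for the 4-methylphenyl member, 34.2 kcal/mol, is higher than that for the isopropoxy member, 26.8 kcal/mol. The blind forecast of 3.0 kcal/mol for the gap by which the isopropoxy member would lie below the other, both barriers taken in electronic energy above the reactant at its lowest located minimum at ωB97M-V/def2-TZVP//B3LYP-D3(BJ)/def2-SVP in the gas phase, came out 4.4 kcal/mol too small.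

How wide is the space between the two barriers? In the calculation, the barrier in electronic energy above the reactant at its lowest located minimum at ωB97M-V/def2-TZVP//B3LYP-D3(BJ)/def2-SVP in the gas phase of the isopropoxy member lies 7.4 kcal/mol below that of the 4-methylphenyl member.

What do the two transition states look like? By bond order is meant the Wiberg bond order in the IAO basis, by charge the IAO charge, at B3LYP-D3(BJ)/def2-SVP. O4 stands directly on C3, and the breaking bond O4-C2 comes up next. In the optimised structures, O4-C2 at the transition state of the isopropoxy member, 1.88 Å, is shorter than that bond at the transition state of the 4-methylphenyl member, 1.93 Å. C6 also stands directly on C3, and its new partner is C9. On that side of the ring, C6-C9 at the transition state of the isopropoxy member, 2.54 Å, is longer than that bond at the transition state of the 4-methylphenyl member, 2.39 Å.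

How do the two bonds compare inside each member? At the transition state of the 4-methylphenyl member, O4-C2 is further along than C6-C9, and at the transition state of the isopropoxy member, C6-C9 is less advanced than O4-C2. As for the place of each saddle point on the path, the transition state of the 4-methylphenyl member is central, and the transition state of the isopropoxy member is early.

Now the reaction energies. The reaction energy in electronic energy between the separate, relaxed molecules of the two sides at ωB97M-V/def2-TZVP//B3LYP-D3(BJ)/def2-SVP in the gas phase for the isopropoxy member, -37.1 kcal/mol, is lower than that for the 4-methylphenyl member, -21.3 kcal/mol.

What remains is the charge on the reacting atoms. The two members are about the same in the charge on O4, the charge on C2 and the charge on C9, all at the transition state. The atom left to ask about is C6. Here the charge on C6 at the transition state of the 4-methylphenyl member, -0.33 e, is more positive than that at the transition state of the isopropoxy member, -0.38 e.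

Does the charge on C6 at the transition state go along with the barrier here?

In this pair the lower barrier in electronic energy above the reactant at its lowest located minimum at ωB97M-V/def2-TZVP//B3LYP-D3(BJ)/def2-SVP in the gas phase goes with the more negative charge on C6 at the transition state.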